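Bonds to make, read off `CS(=O)(=O)[C:5]([CH:3]=[CH2:1])=[CH2:9].FC[CH:4]=[O:8]>>CS(=O)(=O)[C:5]1=[CH:3][CH2:1][C@@H:4](CF)[O:8][CH2:9]1`: C1-C4 and C9-O8, both new. The aldehyde brings C4 and O8. C1 and C9 are the two methylene ends of the other partner, and the methylsulfonyl group stays on C5. C4-O8 drops to a single bond. C1-C3 drops to a single bond, and so does C5-C9. C3-C5 rises to a double bond. The fluoromethyl group stays on C4, which is a stereocentre in the product as drawn. The product ring has six atoms: O8, C9, C5, C3, C1 and C4.

As drawn, from left to right, this step is a hetero-Diels-Alder reaction of a diene with a heterodienophile.

The transition state of this step is exo, and there the reacting atoms form a ring of six atoms.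

Open questions for later me: how high does this saddle point stand above the two separated molecules, and what becomes of that height as the kind of energy changes? Which of the numbers belongs under the words "the barrier"? They all describe one and the same saddle point.

Convention for these notes: energies are given in electronic energy at ωB97M-V/def2-TZVP//B3LYP-D3(BJ)/def2-SVP in the gas phase and a barrier is counted from the separated molecules, unless something else is named. On that footing the saddle point stands at a barrier of 20.5 kcal/mol at ωB97M-V/def2-TZVP//B3LYP-D3(BJ)/def2-SVP in the gas phase, in electronic energy, above the separated molecules.

Now the other kinds of energy, one at a time. Zero-point energy is the first correction, and with it the calculation has a barrier of 22.9 kcal/mol at ωB97M-V/def2-TZVP//B3LYP-D3(BJ)/def2-SVP in the gas phase, in electronic energy with zero-point energy, above the separated molecules. The barrier, counted from the separated molecules, rises by 2.4 kcal/mol when electronic energy with zero-point energy takes the place of electronic energy at B3LYP-D3(BJ)/def2-SVP in the gas phase. Enthalpy comes next, with a barrier of 21.9 kcal/mol at ωB97M-V/def2-TZVP//B3LYP-D3(BJ)/def2-SVP in the gas phase, in enthalpy, above the separated molecules. The barrier, counted from the separated molecules, rises by 1.4 kcal/mol when enthalpy takes the place of electronic energy at B3LYP-D3(BJ)/def2-SVP in the gas phase.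

Then free energy. The free energy of activation is the difference in Gibbs free energy between the transition state and the separated reactants in their standard state, the quantity that enters the rate through transition state theory. The harmonic treatment comes out at a barrier of 36.0 kcal/mol at ωB97M-V/def2-TZVP//B3LYP-D3(BJ)/def2-SVP in the gas phase, in free energy (harmonic, 1 atm), above the separated molecules. The barrier, counted from the separated molecules, rises by 15.5 kcal/mol when free energy (harmonic, 1 atm) takes the place of electronic energy at B3LYP-D3(BJ)/def2-SVP in the gas phase. Handling the low modes after Grimme gives a barrier of 36.6 kcal/mol at ωB97M-V/def2-TZVP//B3LYP-D3(BJ)/def2-SVP in the gas phase, in free energy (low modes after Grimme, 1 atm), above the separated molecules. The barrier, counted from the separated molecules, rises by 16.1 kcal/mol when free energy (low modes after Grimme, 1 atm) takes the place of electronic energy at B3LYP-D3(BJ)/def2-SVP in the gas phase.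

The final knob is the standard state. For the harmonic treatment, moving it gives a barrier of 34.1 kcal/mol at ωB97M-V/def2-TZVP//B3LYP-D3(BJ)/def2-SVP in the gas phase, in free energy (harmonic, 1 M), above the separated molecules. The Grimme counterpart is a barrier of 34.7 kcal/mol at ωB97M-V/def2-TZVP//B3LYP-D3(BJ)/def2-SVP in the gas phase, in free energy (low modes after Grimme, 1 M), above the separated molecules.

Where does the step lead? The step has a reaction energy of -29.1 kcal/mol at ωB97M-V/def2-TZVP//B3LYP-D3(BJ)/def2-SVP in the gas phase, in electronic energy, between the minima at the two ends of the path. The path shows a reaction energy of -26.6 kcal/mol at B3LYP-D3(BJ)/def2-SVP in the gas phase, in electronic energy, between the minima at the two ends of the path.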